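Student: How does this ring with two charged nitrogens take up an alkyne, and what happens to each bond on the way?

Tutor: Let us start with what the drawing tells us. The left-hand molecule is `[CH2:6]=[N+:3]1CCC(=O)[N-:8]1`, a five-membered ring. Its ring atoms are a carbonyl carbon, two methylene carbons and two nitrogens bonded to each other. N3 bears the positive charge and holds a double bond to the methylene carbon C6, which stands outside the ring. N8 bears the negative charge, and its ring neighbours are N3 and the carbonyl carbon, so the carbonyl group sits right next to a reacting atom. The other molecule, `C[C:1]#[C:5]CCC`, is the alkyne: C1 bears a methyl group and C5 a propyl group.

The step as drawn is `O=C1CC[N+:3](=[CH2:6])[N-:8]1.CCC[C:5]#[C:1]C>>CCC[C:5]1=[C:1](C)[N:8]2C(=O)CC[N:3]2[CH2:6]1`. The step drawn here, read from left to right, is a 1,3-dipolar cycloaddition of an azomethine imine to an alkyne. Reading the two sides against each other, the labels tell us what must happen. Two bonds form: C6-C5 joins the methylene end to the propyl-bearing alkyne carbon, and N8-C1 joins the negative nitrogen to the methyl-bearing one. C6-N3 drops to a single bond. C5-C1 is drawn triple on the left and double on the right. N3 and N8 stay bonded to each other. The right-hand structure holds two five-membered rings that share one bond.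

To follow the path we need two conventions. What follows is electronic energy at B3LYP-D3(BJ)/def2-SVP in the gas phase, with each barrier counted from the complex of the two partners, wherever nothing else is named. As for the bonds, charges are IAO charges and bond orders are Wiberg bond orders in the IAO basis.

Where does the transition state lie? The transition state is reached at 36% of the stretch of the path in which the bonds change. Now look at C6-C5 and N8-C1 at that place. 36% of the way along the stretch of the path in which the bonds change, the electronic energy at B3LYP-D3(BJ)/def2-SVP in the gas phase lies 14.7 kcal/mol above the complex of the two partners; C6-C5 measures 2.13 Å (bond order 0.36), N8-C1 measures 2.39 Å (0.21). How high is the barrier of this step? The calculation gives it a barrier that comes to 14.7 kcal/mol in electronic energy above the complex of the two partners at B3LYP-D3(BJ)/def2-SVP in the gas phase. Beside it stands a barrier that comes to 18.0 kcal/mol in electronic energy above the complex of the two partners at ωB97M-V/def2-TZVP//B3LYP-D3(BJ)/def2-SVP in the gas phase. How far have the bond changes come at this saddle point? Judged by how far the bond changes have come at the transition state, 28% on average (under 40% early, over 60% late), the transition state is early; the per cent of the stretch says where it lies on the way, which is another measure. The path has a single stage.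

Do C6-C5 and N8-C1 change together, or one after the other? Along the path C6-C5 changes before N8-C1. On the stretch itself, C6-C5 is half changed at 43% of the stretch of the path in which the bonds change, and N8-C1 is half changed at 63% of that stretch.

Now turn to C6-C5 and N8-C1 once more. 97% of the way along the stretch of the path in which the bonds change, the electronic energy at B3LYP-D3(BJ)/def2-SVP in the gas phase lies 29.1 kcal/mol below the complex of the two partners; C6-C5 measures 1.53 Å (bond order 0.98), N8-C1 measures 1.55 Å (0.94). The path goes on beyond the point at 97% of that stretch: the energy there is still 19.3 kcal/mol above the minimum at the product end of the path. For the whole step, the calculation finds a reaction energy of -48.4 kcal/mol in electronic energy between the minima at the two ends of the path at B3LYP-D3(BJ)/def2-SVP in the gas phase.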